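The reaction as drawn is `COC(=O)c1ccc([C:6](=[O:5])[SiH:8](C)C)cc1>>COC(=O)c1ccc([C:6][O:5][SiH:8](C)C)cc1`. As drawn, from left to right, this step is a 1,2-shift of silicon from carbon to oxygen in an acylsilane. In the reactant `COC(=O)c1ccc([C:6](=[O:5])[SiH:8](C)C)cc1`, a benzene ring carries two substituents para to each other: a methyl ester group and the acyl carbon C6. The ester group consists of a carbonyl carbon on the ring, its doubly bonded oxygen and a second oxygen that carries the methyl group. Three atoms are bonded to C6: a ring carbon, O5 through a double bond and Si8 through a single bond. C6 is a carbonyl carbon whose two substituents are an aryl group and a silyl group. Si8 bears two methyl groups and one hydrogen, which makes four neighbours with C6. O5 is terminal, with C6 as its sole neighbour. In the product `COC(=O)c1ccc([C:6][O:5][SiH:8](C)C)cc1`, O5 stands between C6 and Si8, joined to each by a single bond. C6 has two neighbours, the ring carbon and O5, and it carries neither hydrogen nor formal charge; as drawn it is a divalent carbene carbon. The two structures contain the same atoms, and their connectivity differs at three centres: C6, O5 and Si8. The Si8-O5 bond forms and the Si8-C6 bond breaks. C6-O5 drops to a single bond. One level serves throughout, B3LYP-D3(BJ)/def2-SVP, and the energies are electronic; the zero of every barrier is the reactant at its lowest located minimum; a solvent model enters by single points alone, on the geometries optimised in the gas phase. This step's barrier is 36.5 kcal/mol in the gas phase and 37.2 kcal/mol in a conductor-like polarizable continuum model of toluene, and the shift is +0.7 kcal/mol. With 105 steps of this class counted, the barrier shifts by a median of +0.5 kcal/mol, in eight of ten steps by +0.1 kcal/mol to +0.9 kcal/mol; this step belongs to those counted and lies within that span. If a further step of this class is in question, add 0.5 kcal/mol to its barrier in the gas phase to estimate the one in the conductor-like model of toluene, the margin being 0.4 kcal/mol, the farthest that the span runs from its median; the margin tells how well the one medium's barrier can stand in for the other's, nothing on the continuum model's accuracy; with 0.4 kcal/mol of margin on 0.5 kcal/mol, eight cases of ten share the sign of the shift, while its size runs from +0.1 kcal/mol to +0.9 kcal/mol. Taking this step as the case, 36.5 kcal/mol plus 0.5 kcal/mol is 37.0 kcal/mol; the calculation in the conductor-like model of toluene gives 37.2 kcal/mol, so that 0.2 kcal/mol lies between the two, inside the margin; had nothing been added, 0.7 kcal/mol would lie between the two.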